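Which groups sit at the reacting atoms? In `COC(=O)[CH:7]=[N+:2]=[N-:6].FC(F)[C:5]#[CH:1]>>COC(=O)[C@@H:7]1[N:2]=[N:6][C:5](C(F)F)=[CH:1]1`, the diazo compound carries an ester group on C7, and C7 also keeps one hydrogen. C7 is bonded to N2, and N2 to the terminal N6. The alkyne carries a difluoromethyl group on C5 and a hydrogen on C1.

As drawn, from left to right, this step is a 1,3-dipolar cycloaddition of a diazo compound to an alkyne.

Which bonds change as drawn? Two bonds form, C7-C1 and N6-C5, and they close a ring of five atoms: C7, N2, N6, C5 and C1. C7-N2 is drawn double on the left and single on the right. C1-C5 is drawn triple on the left and double on the right. N2-N6 is drawn double on both sides. In the product, C7 is a stereocentre bearing the ester group and its hydrogen, and the difluoromethyl group stays on C5.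

What should such a step cost, and what should it pay? The forecaster reasoned that the ester group would draw electron density away from C7 and slow the addition. The forecaster argued that two pi bonds would be traded for two strong sigma bonds. That exchange should release a great deal of energy.

How high is the barrier? The setting, unless another is named: electronic energy, ωB97M-V/def2-TZVP//B3LYP-D3(BJ)/def2-SVP, the gas phase, with a barrier measured from the separated molecules. The calculation finds a barrier of 16.1 kcal/mol above the separated molecules, in electronic energy at ωB97M-V/def2-TZVP//B3LYP-D3(BJ)/def2-SVP in the gas phase. The blind forecast of 16.0 kcal/mol for the barrier in electronic energy above the separated molecules at ωB97M-V/def2-TZVP//B3LYP-D3(BJ)/def2-SVP in the gas phase was 0.1 kcal/mol too low, which counts as a hit.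

What does that barrier become in other kinds of energy? Zero-point energy gives a barrier of 16.9 kcal/mol above the separated molecules, in electronic energy with zero-point energy at ωB97M-V/def2-TZVP//B3LYP-D3(BJ)/def2-SVP in the gas phase. Enthalpy brings a barrier of 16.6 kcal/mol above the separated molecules, in enthalpy at ωB97M-V/def2-TZVP//B3LYP-D3(BJ)/def2-SVP in the gas phase. Free energy enters with a barrier of 28.8 kcal/mol above the separated molecules, in free energy (harmonic, 1 atm) at ωB97M-V/def2-TZVP//B3LYP-D3(BJ)/def2-SVP in the gas phase. A change of standard state brings a barrier of 27.0 kcal/mol above the separated molecules, in free energy (harmonic, 1 M) at ωB97M-V/def2-TZVP//B3LYP-D3(BJ)/def2-SVP in the gas phase.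

The treatment of low modes after Grimme places the entropy of each vibration between that of a harmonic oscillator and that of a free rotor, closer to the rotor the softer the vibration, while zero-point energy and enthalpy stay harmonic. This treatment yields a barrier of 30.0 kcal/mol above the separated molecules, in free energy (low modes after Grimme, 1 atm) at ωB97M-V/def2-TZVP//B3LYP-D3(BJ)/def2-SVP in the gas phase. With the other standard state in place as well, the calculation arrives at a barrier of 28.1 kcal/mol above the separated molecules, in free energy (low modes after Grimme, 1 M) at ωB97M-V/def2-TZVP//B3LYP-D3(BJ)/def2-SVP in the gas phase.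

What happens when the method changes and the structures stay fixed? Keeping the structures of the saddle point and of the minima on both sides as B3LYP-D3(BJ)/def2-SVP gave them, the barrier in electronic energy above the separated molecules in the gas phase is 12.7 kcal/mol at B3LYP-D3(BJ)/def2-SVP, 11.1 kcal/mol at B3LYP-D3(BJ)/6-31G(d), 15.8 kcal/mol at M06-2X/6-311+G(d,p) and 16.1 kcal/mol at ωB97M-V/def2-TZVP. Two of these can be held against the method that supplied the geometries. Set against B3LYP-D3(BJ)/def2-SVP, B3LYP-D3(BJ)/6-31G(d)//B3LYP-D3(BJ)/def2-SVP lowers the barrier, counted from the separated molecules, by 1.6 kcal/mol; both barriers are in electronic energy in the gas phase. Set against B3LYP-D3(BJ)/def2-SVP, M06-2X/6-311+G(d,p)//B3LYP-D3(BJ)/def2-SVP raises the barrier, counted from the separated molecules, by 3.1 kcal/mol; both barriers are in electronic energy in the gas phase.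

Where does the step lead? The path ends with a reaction energy of -41.3 kcal/mol between the minima at the two ends of the path, in electronic energy at B3LYP-D3(BJ)/def2-SVP in the gas phase. The calculation also gives a reaction energy of -46.0 kcal/mol between the minima at the two ends of the path, in electronic energy at ωB97M-V/def2-TZVP//B3LYP-D3(BJ)/def2-SVP in the gas phase. The step has a reaction energy of -50.8 kcal/mol between the separate, relaxed molecules of the two sides, in electronic energy at ωB97M-V/def2-TZVP//B3LYP-D3(BJ)/def2-SVP in the gas phase. The blind forecast of -42.0 kcal/mol for the reaction energy in electronic energy between the separate, relaxed molecules of the two sides at ωB97M-V/def2-TZVP//B3LYP-D3(BJ)/def2-SVP in the gas phase was 8.8 kcal/mol too high.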